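`C[Si](C)(C)[N:2]=[N+:9]=[N-:6].Br[C:3]#[CH:5]`

Start with what is drawn. Both reactions put the same azide, `C[Si](C)(C)[N:2]=[N+:9]=[N-:6]`, onto a terminal alkyne. A trimethylsilyl group sits on N2, the azide nitrogen that bonds to C3. N6, at the other end of the azide, bonds to C5, the alkyne carbon that carries hydrogen. The one thing that varies is the group on C3: bromine in `[CH:5]#[C:3]Br` and an ethyl group in `[CH:5]#[C:3]CC`. The change therefore sits directly on an atom that gains a bond, right where N2 arrives. N2-C3 and N6-C5 form, and a ring of five atoms closes. The products are `C[Si](C)(C)[n:2]1[n:9][n:6][cH:5][c:3]1Br` and `CC[c:3]1[cH:5][n:6][n:9][n:2]1[Si](C)(C)C`, with the varied group on C3 beside the silylated N2.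

The forecaster reasoned that bromine on C3 would pull electron density out of the triple bond. It reasoned that this would make the alkyne a better acceptor toward N6. To the forecaster the ethyl group was a weak donor that would make the alkyne a slightly poorer partner. The forecaster expected the bromo member to have the lower barrier, and it guessed a figure for the gap.

Unless something else is named, an energy here is an electronic energy at ωB97M-V/def2-TZVP on geometries from B3LYP-D3(BJ)/def2-SVP in the gas phase, and a barrier is counted from the separated molecules. On the order of the two barriers, the blind forecast that the bromo member would have the lower barrier holds: the barrier in electronic energy above the separated molecules at ωB97M-V/def2-TZVP//B3LYP-D3(BJ)/def2-SVP in the gas phase for the bromo member, 21.7 kcal/mol, is lower than that for the ethyl member, 22.8 kcal/mol. The blind forecast of 3.0 kcal/mol for the gap by which the bromo member would lie below the other, both barriers taken in electronic energy above the separated molecules at ωB97M-V/def2-TZVP//B3LYP-D3(BJ)/def2-SVP in the gas phase, came out 1.9 kcal/mol too large, which counts as a hit. In the calculation, with bromine in place of ethyl on C3, the barrier in electronic energy above the separated molecules at ωB97M-V/def2-TZVP//B3LYP-D3(BJ)/def2-SVP in the gas phase of the bromo member lies 1.1 kcal/mol below that of the ethyl member. For comparison, the barrier in electronic energy above the separated molecules at B3LYP-D3(BJ)/def2-SVP in the gas phase for the bromo member, 15.6 kcal/mol, is lower than that for the ethyl member, 17.3 kcal/mol.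

What does the swap do to the new bonds? Start at C3, the carbon that carries the change, and at the bond reaching it. N2-C3 at the transition state of the ethyl member, 2.22 Å, is longer than that bond at the transition state of the bromo member, 2.16 Å. Now the other new bond, at C5, which keeps its hydrogen in both members. N6-C5 at the transition state of the ethyl member, 2.09 Å, is shorter than that bond at the transition state of the bromo member, 2.18 Å.

Next, the two bonds inside each member. N6-C5 at the transition state of the ethyl member, 2.09 Å, is shorter than N2-C3, 2.22 Å. N2-C3 at the transition state of the bromo member, 2.16 Å, and N6-C5, 2.18 Å, are about the same.

Lengths are one yardstick, and bond order is the other: by bond order is meant the Wiberg bond order in the IAO basis, at B3LYP-D3(BJ)/def2-SVP. The mean share of their change in bond order that the two forming bonds have made at the transition state of the ethyl member, 24%, and that at the transition state of the bromo member, 23%, are about the same. N6-C5 and N2-C3 are about equally far along at the transition state of the ethyl member, and at the transition state of the bromo member, N2-C3 and N6-C5 are about equally far along. On how evenly the two new bonds change, the calculation gives a synchronicity of 0.93 at the transition state of the ethyl member and a synchronicity of 0.98 at the transition state of the bromo member. The transition state is early in both members.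

Each step ends at the closed ring, and the reaction energy in electronic energy between the separate, relaxed molecules of the two sides at ωB97M-V/def2-TZVP//B3LYP-D3(BJ)/def2-SVP in the gas phase for the bromo member, -70.8 kcal/mol, is lower than that for the ethyl member, -65.9 kcal/mol.

Does the N6-C5 distance at the transition state go along with the barrier in this pair?

In this pair the lower barrier in electronic energy above the separated molecules at ωB97M-V/def2-TZVP//B3LYP-D3(BJ)/def2-SVP in the gas phase goes with the longer N6-C5 distance at the transition state.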